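In `N#Cc1ccc([C:1]#[N+:3][S-:2])cc1`, C1 carries an aryl ring with a cyano group at the para position, and a triple bond joins C1 to N3, which is bonded to S2. The formal charges are drawn on N3, positive, and on S2, negative. The partner `C[C:9]#[C:7]Br` has a triple bond between C7 and C9; C7 bears the bromine and C9 the methyl group. The two termini of the aryl molecule, C1 and S2, must each bond to one alkyne carbon, and there are two ways to pair them. Each way makes one carbon-carbon bond and one sulfur-carbon bond. On the path named bromo-bearing carbon at carbon, `N#Cc1ccc([C:1]#[N+:3][S-:2])cc1.C[C:9]#[C:7]Br>>C[c:9]1[s:2][n:3][c:1](-c2ccc(C#N)cc2)[c:7]1Br`, C1-C7 and S2-C9 form, and the bromine ends up on the ring carbon bonded to C1. On the path named bromo-bearing carbon at sulfur, `N#Cc1ccc([C:1]#[N+:3][S-:2])cc1.C[C:9]#[C:7]Br>>C[c:9]1[c:1](-c2ccc(C#N)cc2)[n:3][s:2][c:7]1Br`, C1-C9 and S2-C7 form, and the bromine ends up on the ring carbon bonded to sulfur. The same five atoms, S2, N3, C1, C7 and C9, make up the ring in both products, and the two products differ in the places of bromine and methyl.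

From the structures alone, the forecaster reasoned that S2 would be the nucleophilic end of the aryl molecule and that C1 would be its electrophilic end. The forecaster argued that bromine would push lone-pair density toward C9 and that C7 would be left as the more electrophilic alkyne carbon. The methyl group on C9 was thought to reinforce this polarisation, probably mistakenly, since a methyl group there tends to push π density the other way, toward C7. On the forecaster's reasoning, S2 should therefore seek C7, with C1 closing onto C9. The forecaster also argued that bringing the aryl-bearing C1 up to the bromine-bearing carbon would cost more than bringing it up to the methyl-bearing carbon. The forecaster expected that the bromo-bearing carbon at sulfur path would have the lower barrier. The forecaster judged that both effects would be mild, and it guessed a value for the gap between the two barriers.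

The level is ωB97M-V/def2-TZVP//B3LYP-D3(BJ)/def2-SVP in the gas phase and the energies are given in electronic energy, unless something else is named; a barrier is counted from the separated molecules. As to the order of the two paths, the blind forecast that the bromo-bearing carbon at sulfur path would have the lower barrier does not hold: the barrier in electronic energy above the separated molecules at ωB97M-V/def2-TZVP//B3LYP-D3(BJ)/def2-SVP in the gas phase on the bromo-bearing carbon at carbon path, 12.1 kcal/mol, is lower than that on the bromo-bearing carbon at sulfur path, 14.3 kcal/mol. The blind forecast of 2.0 kcal/mol for the gap by which the bromo-bearing carbon at sulfur path would lie below the other, both barriers taken in electronic energy above the separated molecules at ωB97M-V/def2-TZVP//B3LYP-D3(BJ)/def2-SVP in the gas phase, came out 4.2 kcal/mol too large.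

The next questions are how long the forming bonds are at each saddle point and how far each has come. By bond order is meant the Wiberg bond order in the IAO basis, at B3LYP-D3(BJ)/def2-SVP. The optimised geometry has 2.37 Å for C1-C7 and 2.73 Å for S2-C9 at the transition state of the bromo-bearing carbon at carbon path. C1-C7 has covered 17% of the way to its product bond order, and S2-C9 has covered 19% of the way to its product bond order. S2-C9 and C1-C7 are about equally far along at the transition state of the bromo-bearing carbon at carbon path.

The rival saddle point has 2.42 Å for C1-C9 and 2.64 Å for S2-C7 at the transition state of the bromo-bearing carbon at sulfur path. C1-C9 has covered 16% of the way to its product bond order, and S2-C7 has covered 21% of the way to its product bond order. S2-C7 and C1-C9 are about equally far along at the transition state of the bromo-bearing carbon at sulfur path. The transition state is early in both paths.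

With both saddle points described, the two paths can be set side by side. The bromo-bearing carbon at carbon path is favoured over the bromo-bearing carbon at sulfur path, of the paths computed. The barrier in electronic energy above the separated molecules at ωB97M-V/def2-TZVP//B3LYP-D3(BJ)/def2-SVP in the gas phase of the bromo-bearing carbon at carbon path lies 2.2 kcal/mol below that of the bromo-bearing carbon at sulfur path. The barrier in electronic energy above the separated molecules at B3LYP-D3(BJ)/def2-SVP in the gas phase on the bromo-bearing carbon at carbon path, 9.0 kcal/mol, is lower than that on the bromo-bearing carbon at sulfur path, 11.1 kcal/mol.

The two products come next. The reaction energy in electronic energy between the separate, relaxed molecules of the two sides at ωB97M-V/def2-TZVP//B3LYP-D3(BJ)/def2-SVP in the gas phase on the bromo-bearing carbon at carbon path, -91.2 kcal/mol, is lower than that on the bromo-bearing carbon at sulfur path, -89.4 kcal/mol.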